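Question: for the ring opening `[H]/[O+]=C(/C)[N:9]1[CH-:8][C@:7]1(C)CN>>C/C(O)=[N:9]\[CH:8]=[C:7](/C)CN`, how high is the barrier, how long is the breaking bond at the saddle point, and where does the saddle point lie between the two sides?

The forecaster could see the drawn structures, the list of bonds that change, and the level and medium of the calculation. It could see no energy, no length, no bond order and no charge.

The reactant `[H]/[O+]=C(/C)[N:9]1[CH-:8][C@:7]1(C)CN` holds a ring of three atoms, N9, C8 and C7. C8 carries a formal negative charge. N9 carries a carbon that is drawn doubly bonded to a protonated, formally positive oxygen. C7 carries a methyl group and an aminomethyl group. In the product `C/[C:7](=[CH:8]\[N:9]=C(/C)O)CN` the ring is open and no formal charge is drawn. Between the two pictures C7-N9 breaks, C7-C8 rises to a double bond, the bond from N9 to the oxygen-bearing carbon also rises to a double bond, and the carbon-oxygen double bond drops to a single bond.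

The forecaster reasoned that the electron pair on C8 would push and that the protonated carbonyl group on N9 would pull. It pictured the pair of the breaking bond staying on N9, and it expected the nitrogen to pass electron density on to the positive oxygen. The forecaster thought that the opening of the small ring and the loss of both charges should make the step very strongly energy-releasing. It argued that the nitrogen lone pair was partly shared with the acceptor in the reactant, so that C7-N9 should be weakened beforehand. The forecaster judged the two groups on C7 to be spectators. The forecaster concluded that the barrier should be low. It expected a saddle point close to the reactant in shape, with the breaking bond only somewhat stretched.

Now the calculation, geometry first. The saddle point shows C7-N9 measuring 1.72 Å at the transition state. On what the next numbers mean: the charges are IAO charges and the bond orders are of Wiberg's kind, in the IAO basis, at B3LYP-D3(BJ)/def2-SVP on the data set's geometries. The calculation gives a bond order of 0.57 for C7-N9 at the transition state and a bond order of 1.19 for C7-C8. On how far the breaking bond has changed: C7-N9 has made 36% of its change in bond order. The charges on the two atoms of that bond are 0.20 e on C7 and -0.17 e on N9.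

For the energies a convention is needed: energies are given in electronic energy at B3LYP-D3/TZVP in the gas phase, unless something else is named, and a barrier is counted from the reactant as the data set optimised it on its own. The RGD1 data set reports no path followed from this saddle point at a DFT level; it assigned the saddle point to this reaction with a trained classifier; the energies, at B3LYP-D3/TZVP, are the set's own, and the bond orders and charges are ours, at B3LYP-D3(BJ)/def2-SVP on the set's geometries. The calculation gives a barrier of 16.6 kcal/mol in electronic energy at B3LYP-D3/TZVP in the gas phase (above the reactant as the data set optimised it on its own). For the two sides it gives a reaction energy in electronic energy at B3LYP-D3/TZVP in the gas phase (between the molecules of the two sides, each as the data set optimised it on its own) that comes to -54.2 kcal/mol. For the way back it gives a reverse barrier in electronic energy at B3LYP-D3/TZVP in the gas phase (above the product as the data set optimised it on its own) that comes to 70.7 kcal/mol.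

The verdicts come item by item. On the barrier: the blind forecast of 10.0 kcal/mol for the barrier in electronic energy at B3LYP-D3/TZVP in the gas phase (above the reactant as the data set optimised it on its own) came out 6.6 kcal/mol too low. On the breaking bond: the blind forecast of 1.95 Å for C7-N9 at the transition state came out 0.23 Å too long. On the position of the saddle point: the blind forecast that the transition state would be early holds: the transition state is early.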